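`N#CC[C@@H:3]1[CH2:10][C@H:1]2[CH:11]=[CH:5][C@@H:4]1[CH:9]=[CH:2]2>>N#CC[CH:3]=[CH2:10].[cH:1]1[cH:11][cH:5][cH:4][cH:9][cH:2]1`

`COC(=O)[C@H:3]1[CH2:10][C@@H:1]2[CH:11]=[CH:5][C@H:4]1[CH:9]=[CH:2]2>>COC(=O)[CH:3]=[CH2:10].[cH:1]1[cH:11][cH:5][cH:4][cH:9][cH:2]1`

The two reactions drawn here belong to one class: read from left to right, each is a retro-Diels-Alder loss of an alkene from a bicyclooctadiene to an arene.

Same in the cyanomethyl member and the methoxycarbonyl member: the skeleton and the bonds that change. Bridgeheads C1 and C4 are joined by three two-carbon bridges. C2 and C9 form one alkene bridge, C11 and C5 the other, and C10 and C3 the saturated one. C1-C10 breaks and C4-C3 breaks, so the saturated bridge leaves as one piece, and C3-C10 rises to a double bond. No bond forms between atoms that start out unbonded. C1, C2, C9, C4, C5 and C11 stay in one ring, and that ring is the benzene product.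

The one change is the group on C3. In the cyanomethyl member it is a methylene carrying a cyano group. In the methoxycarbonyl member it is an ester group, its carbonyl carbon bonded straight to C3 and a methoxy on that carbon. C3 is itself a reacting atom: the group sits directly on a carbon that loses a bond.

Products: benzene both times, plus the alkene that keeps the group, with C10 as its methylene end. That alkene is allyl cyanide from the cyanomethyl member and methyl acrylate from the methoxycarbonyl member.

Two barriers that lie 1.0 kcal/mol or less apart count as too close to call; the geometries come from B3LYP-D3(BJ)/def2-SVP for both kinds of energy, the harmonic frequencies from the same level; every barrier below is computed at B3LYP-D3(BJ)/def2-SVP in the gas phase; the two barriers have the same kind of zero: the reactant at its lowest located minimum; a free energy here means 298.15 K and an ideal gas at 1 atm for every molecule.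

The cyanomethyl member comes to a barrier of 28.6 kcal/mol in electronic energy, the methoxycarbonyl member to one of 22.6 kcal/mol; the gap is 6.0 kcal/mol, and the lower barrier is the methoxycarbonyl member's.

In free energy one finds a barrier of 25.7 kcal/mol for the cyanomethyl member and of 20.3 kcal/mol for the methoxycarbonyl member: the two lie 5.4 kcal/mol apart, and the methoxycarbonyl member has the lower barrier.

From electronic energy to free energy the cyanomethyl member's barrier moves by -2.9 kcal/mol and the methoxycarbonyl member's by -2.3 kcal/mol: the gap (the methoxycarbonyl member's barrier less the cyanomethyl member's) goes from -6.0 kcal/mol to -5.4 kcal/mol and so moves by 0.6 kcal/mol.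

Across 130 counted pairs of 110 reactions in this class, 2.9 kcal/mol is the median size of a barrier's move and 0.2 kcal/mol that of a gap's; eight of ten gaps move by 0.6 kcal/mol or less; taken over the 61 pairs whose gap is called in electronic energy: the same order in free energy in 60, the other order in none, too close to call in 1; the class's count takes in this pair too.

Turning to a further pair of the class, carry the gap over from electronic energy to free energy unchanged and allow 0.6 kcal/mol, which covers eight cases of ten; the barriers themselves move at least twice as far: 2.9 kcal/mol in the median against 0.2 kcal/mol; these numbers leave aside how near the harmonic treatment comes to the truth.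

Worked on this pair: a move of 0.6 kcal/mol, within the allowance of 0.6 kcal/mol; and the order stands: the lower barrier is the methoxycarbonyl member's in electronic energy and in free energy.

How often such an estimate holds was counted on some computed cases of the class; for further cases it may hold less often.

Outside that comparison, on the same geometries, the more reliable ωB97M-V/def2-TZVP gives electronic barriers of 35.6 kcal/mol for the cyanomethyl member and 30.0 kcal/mol for the methoxycarbonyl member.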